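`C[C:8](=O)[C@:9]1(C)[CH:4]=[CH:5][C:1](c2ccco2)=[CH:3]1`

An acetyl group and a methyl group share the ring carbon C9 of the reactant, and a furyl group stands on C1: `C[C:8](=O)[C@:9]1(C)[CH:4]=[CH:5][C:1](c2ccco2)=[CH:3]1>>C[C:8](=O)[C@H:4]1[C:9](C)=[CH:3][C:1](c2ccco2)=[CH:5]1`. As drawn, from left to right, this step is a [1,5]-sigmatropic shift of an acyl group around a cyclopentadiene ring. The reactant `C[C:8](=O)[C@:9]1(C)[CH:4]=[CH:5][C:1](c2ccco2)=[CH:3]1` has a ring of five carbons, which run C9, C4, C5, C1, C3 around the ring. C9 is the one saturated ring atom and the stereocentre of the molecule, and its four carbon neighbours are C8, the methyl carbon, C4 and C3. The ring holds two double bonds, C4-C5 and C1-C3, joined through the single bond C5-C1. C4, C5 and C3 each carry one hydrogen. C1 carries the furyl group, attached through the furan carbon next to the furan oxygen. C8 is the carbonyl carbon of the acetyl group, bonded to its oxygen, its own methyl group and C9. C4 is a ring neighbour of C9. The C8-C9 bond breaks and the C8-C4 bond forms. The acetyl group stays intact as drawn and changes only its point of attachment. C9-C3 rises to a double bond, and C5-C1 rises to a double bond. C4-C5 drops to a single bond, as does C1-C3. In the product `C[C:8](=O)[C@@H:4]1[CH:5]=[C:1](c2ccco2)[CH:3]=[C:9]1C`, C4 is the stereocentre and bears the acetyl group and a hydrogen, C9 bears the methyl group and C1 the furyl group, with the new double bonds at C9-C3 and C5-C1. Counted from the reactant at its lowest located minimum: electronic energies, gas phase, geometries from B3LYP-D3(BJ)/def2-SVP throughout. At M06-2X/def2-TZVP this step's barrier is 20.4 kcal/mol, at ωB97M-V/def2-TZVP 22.3 kcal/mol: a move by +1.9 kcal/mol. That move has a median of +1.5 kcal/mol in its class (60 steps computed alike) and runs from +1.1 kcal/mol to +1.9 kcal/mol in eight of ten: this step lies at the upper edge of that span. For a next step of this class computed alike: add the class's median to the barrier at M06-2X/def2-TZVP and allow for 0.4 kcal/mol: so near the sum came to the barrier at ωB97M-V/def2-TZVP in eight of ten or more of these steps. Tried on this step: 21.9 kcal/mol expected, 22.3 kcal/mol found at ωB97M-V/def2-TZVP: off by 0.4 kcal/mol, inside the allowance.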